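The forecaster could see two drawn molecules and one drawn product, the list of bonds that change, and the kind of energy that was asked for. It could see no energy, no length and no optimised geometry. The whole reaction as drawn is `COB(OC)/[CH:5]=[CH:2]/[CH:6]=[CH2:8].[CH2:4]=[CH2:3]>>COB(OC)[C@H:5]1[CH:2]=[CH:6][CH2:8][CH2:4][CH2:3]1`.

What do the structures themselves say? Partner A is `[CH2:8]=[CH:6]/[CH:2]=[CH:5]/B(OC)OC`, which bears C2, C5, C6 and C8, and partner B is `[CH2:4]=[CH2:3]`, which bears C3 and C4. In partner A a chain of four carbon atoms runs from C5 through C2 and C6 to C8, and the boron atom with its two methoxy groups sits on C5. C8 is a plain methylene end. Two new bonds must be made: C8-C4 forms and C5-C3 forms. In the product C6-C2 rises to a double bond, while C8-C6 drops to a single bond, C2-C5 drops to a single bond and C4-C3 drops to a single bond. The product holds a ring of six carbon atoms, and the boron group hangs on one of them.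

How high a barrier was expected? The forecaster reasoned that partner B carries no group that would help it. It thought that the empty orbital on boron is partly filled by the two methoxy oxygens, so that the boron group should pull only weakly on the carbon chain. The forecaster concluded that the pair should behave like the unsubstituted parent reaction with a slight push. It expected the boron group to steady the electron density that builds up at C5, so the barrier should lie somewhat below that of the parent.

What lengths were expected? The forecaster argued that C5 bears the substituent and is the carbon through which boron takes up charge. The bond at that end, C5-C3, should therefore be the longer of the two new bonds, and C8-C4 at the free end should be the shorter.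

Where on the path was the saddle point expected? The forecaster thought that the reaction gives off a great deal of energy, so the transition state should come early, with the new bonds still long.

Now the geometry. The reacting atoms form a ring of six atoms at the saddle point, and the path has a single stage. The optimised structure has C8-C4 measuring 2.19 Å at the transition state. For this bond, the forecast of 2.18 Å for C8-C4 was 0.01 Å too short, which counts as a hit.

The other new bond sits at the carbon that bears boron. There the saddle point shows C5-C3 measuring 2.34 Å. The forecast of 2.32 Å for C5-C3 was 0.02 Å too short, which counts as a hit. The motion across the saddle point has a single imaginary frequency of 503i cm-1.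

What does the climb cost? A word on conventions comes before any energy: energies are given in electronic energy at ωB97M-V/def2-TZVP//B3LYP-D3(BJ)/def2-SVP in the gas phase, unless something else is named, and a barrier is counted from the separated molecules. How the two partners share the cost is seen at the level of the geometry, where the 19.4 kcal/mol of electronic energy to distort partner A, the 8.2 kcal/mol of electronic energy to distort partner B and the electronic interaction energy of -12.1 kcal/mol between them add up to the barrier of 15.5 kcal/mol in electronic energy above the separated molecules at B3LYP-D3(BJ)/def2-SVP in the gas phase. The functionals give a spread of values: the barrier in electronic energy above the separated molecules in the gas phase, always with the saddle point and the minima on both sides as optimised at B3LYP-D3(BJ)/def2-SVP, comes to 15.5 kcal/mol at B3LYP-D3(BJ)/def2-SVP, 23.4 kcal/mol at B3LYP/6-31G(d), 17.4 kcal/mol at M06-2X/6-31G(d), 21.9 kcal/mol at ωB97X-D/def2-TZVP and 21.5 kcal/mol at ωB97M-V/def2-TZVP. On the height of the climb, the blind forecast of 21.0 kcal/mol for the barrier in electronic energy above the separated molecules at ωB97M-V/def2-TZVP//B3LYP-D3(BJ)/def2-SVP in the gas phase was 0.5 kcal/mol too low, which counts as a hit.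

What lies on the far side? The calculation finds a -42.9 kcal/mol reaction energy in electronic energy between the separate, relaxed molecules of the two sides at ωB97M-V/def2-TZVP//B3LYP-D3(BJ)/def2-SVP in the gas phase.

How far have the bonds come at the saddle point? For what follows, the charges are IAO charges and the bond orders are of Wiberg's kind, in the IAO basis, at B3LYP-D3(BJ)/def2-SVP. By that count C8-C4 stands at 39% of its change in bond order at the transition state, and C5-C3 stands at 33% of its change in bond order. Across both, on average the two forming bonds stand at 36% of their change in bond order. As to the place of the saddle point on the path, the blind forecast that the transition state would be early holds: the saddle point is early.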